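Let us put on the board what the forecaster could see: the two reactants, `C[NH:6][CH2:4]C` and `N[CH:9]=[O:8]`, the single product `C[NH:6][CH:9](N)[O:8][CH2:4]C`, and the list of bonds that change. It saw no energy, no length and no bond order from any calculation.

We read the drawn structures ourselves. In the reactants N6 carries a methyl group, a hydrogen and the ethyl carbon C4, while C9 is double-bonded to O8 and carries an amino group. In the product N6 is bonded to C9, and C4 sits on O8. So N6-C9 forms, C4-O8 forms, C4-N6 breaks, and C9-O8 drops to a single bond. The four reacting atoms N6, C9, O8 and C4 make a ring of four at the saddle point.

Now the forecaster's reasoning. The forecaster reasoned that handing a saturated carbon from nitrogen to oxygen inside a four-membered ring should be costly, since C4 would have to be bound to both heteroatoms at once with poor overlap. It reasoned that the amino group on C9 would make that carbon a weaker target for N6. The forecaster thought that a primary carbon should carry partial positive charge poorly. From all this it expected a very high barrier. The forecaster assumed that the bond lost and the bond made at C4 would be alike in strength and that the reaction would be close to thermoneutral. It therefore expected a transition state roughly symmetric about C4, with both bonds to C4 expected to be stretched to about the same length, and it guessed a central transition state.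

Then we turn to the calculation, geometry before anything else. At the saddle point the calculation gives lengths of 1.49 Å for N6-C9 and 2.17 Å for C4-O8 and 2.18 Å for C4-N6 at the transition state. A word on definitions before we ask how far each bond has changed: bond orders are Wiberg bond orders in the IAO basis and charges are IAO charges, at B3LYP-D3(BJ)/def2-SVP on the data set's geometries. For the bond between nitrogen and the former carbonyl carbon we find a bond order of 0.89 for N6-C9 at the transition state, and for the carbonyl bond itself a bond order of 1.15 for C9-O8. Around the migrating carbon the calculation gives a bond order of 0.39 for C4-O8 and a bond order of 0.41 for C4-N6. On how far each has come: N6-C9 stands at 87% of its change in bond order, and C4-N6 stands at 60% of its change in bond order. For the new bond to oxygen, C4-O8 stands at 41% of its change in bond order. Over the whole set, on average the three forming and breaking bonds stand at 63% of their change in bond order. The calculation also gives a synchronicity of 0.81 at the transition state.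

Now we need energies, and a convention for them: what follows is electronic energy at B3LYP-D3/TZVP in the gas phase wherever nothing else is named, with each barrier counted from the separate reactants, each as the data set optimised it on its own. The RGD1 data set gives the energies, at B3LYP-D3/TZVP; ours, on the set's geometries, are the bond orders and charges, at B3LYP-D3(BJ)/def2-SVP; the set assigned the saddle point to this reaction with a trained classifier, and it reports no path followed from it at a DFT level. For the forward direction the calculation gives a 70.9 kcal/mol barrier in electronic energy at B3LYP-D3/TZVP in the gas phase (above the separate reactants, each as the data set optimised it on its own). Between the two sides it gives a 7.3 kcal/mol reaction energy in electronic energy at B3LYP-D3/TZVP in the gas phase (between the molecules of the two sides, each as the data set optimised it on its own). At this level, and counted this way, the reaction is more uphill than the forecaster's guess of close to thermoneutral. For the way back we have a reverse barrier in electronic energy at B3LYP-D3/TZVP in the gas phase (above the product as the data set optimised it on its own) that comes to 63.6 kcal/mol.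

That leaves the verdicts, item by item. On the barrier: the blind forecast of 58.0 kcal/mol for the barrier in electronic energy at B3LYP-D3/TZVP in the gas phase (above the separate reactants, each as the data set optimised it on its own) came out 12.9 kcal/mol too low. On the forming bond at the migrating carbon: the blind forecast of 2.10 Å for C4-O8 at the transition state came out 0.07 Å too short, which counts as a hit. On the breaking bond there: the forecast of 2.05 Å for C4-N6 came out 0.13 Å too short, which counts as a hit. On the position of the saddle point: the blind forecast that the transition state would be central does not hold: this is a late transition state.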